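`CC(=O)[N-:2][N+:3](C)=[CH2:8].CC(=O)[C:7]#[CH:9]`

Which bonds have to be made and which broken, at N2, C7, C8 and C9, in `CC(=O)[N-:2][N+:3](C)=[CH2:8].CC(=O)[C:7]#[CH:9]>>CC(=O)[N:2]1[N:3](C)[CH2:8][C:7](C(C)=O)=[CH:9]1`?

As drawn, from left to right, this step is a 1,3-dipolar cycloaddition of an azomethine imine to an alkyne.

C8-C7 forms and N2-C9 forms: two new bonds, with two reacting atoms from each partner. C8-N3 drops to a single bond, and C7-C9 drops to a double bond. Neither of those two links is gone from the product side, and no bond on the drawing breaks outright.

What does the azomethine imine bring to the new bonds? In `[CH2:8]=[N+:3](C)[N-:2]C(C)=O`, N2 carries the formal negative charge and an acetyl group. N3 carries the formal positive charge and a methyl group, and C8 is a methylene end with two hydrogens.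

What does the alkyne bring? In `[CH:9]#[C:7]C(C)=O`, C7 is the internal alkyne carbon and bears an acetyl group, and C9 is the terminal carbon with one hydrogen.

What stands on the product side? The molecule `CC(=O)[C:7]1=[CH:9][N:2](C(C)=O)[N:3](C)[CH2:8]1` has one ring of five atoms and no formal charges. Its ring nitrogen N2 has three neighbours: N3, C9 and an acetyl carbon. C8 is a methylene group between N3 and C7.

One set of geometries, optimised at B3LYP-D3(BJ)/def2-SVP, serves both levels; reaction energies are differences between the separate, relaxed molecules of the two sides; electronic energies in the gas phase are used throughout. For this step the calculation gives a reaction energy of -68.8 kcal/mol at M06-2X/def2-TZVP and of -71.0 kcal/mol at ωB97M-V/def2-TZVP; the shift is -2.2 kcal/mol. Over 137 counted steps of this class, shifts run from -4.0 kcal/mol to -2.5 kcal/mol in eight cases of ten, with a median of -3.2 kcal/mol; among those counted, this step lies over that span. For a further step in this class, the class's rule gives that step's reaction energy at ωB97M-V/def2-TZVP as the one at M06-2X/def2-TZVP less 3.2 kcal/mol; 0.8 kcal/mol is the margin, as far as that span reaches from the median; it is the shift's spread that the margin measures: how near either level comes to the true value is another matter. For this step the rule yields -68.8 kcal/mol less 3.2 kcal/mol, that is -72.0 kcal/mol; at ωB97M-V/def2-TZVP the calculation gives -71.0 kcal/mol, a gap of 1.0 kcal/mol, outside the margin.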